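How high is the barrier of this step, how long are its two forming bonds at the transition state, and where on the path does that transition state lie?

The forecaster could see the structures of the two reacting molecules, the bonds that change, the level, the medium and the question, and it could see no number of the calculation. As drawn, from left to right, this step is a 1,3-dipolar cycloaddition of a nitrile imine to an alkene. Partner A is `C[N-:9][N+:4]#[C:6]C(F)(F)F`, which bears N4, C6 and N9, and partner B is `[CH2:5]=[C:8](C)C=O`, which bears C5 and C8. Partner A bears a methyl group on N9 and a trifluoromethyl group on C6, with N4 between them. Partner B bears a methyl group and a formyl group on C8, and C5 is its methylene end. Two bonds must form, C6-C8 and N9-C5, so a ring of five atoms closes. In the same step C8-C5 drops to a single bond and C6-N4 drops from a triple to a double bond. The ring of the drawn product holds N9, N4, C6, C8 and C5.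

The forecaster reasoned that N9 would be the nucleophilic end of the dipole because it would carry the negative charge. It reasoned that the trifluoromethyl group would make C6 the electrophilic end. To the forecaster, C5 would be the electron-poor position of partner B, and C8 would be the carbon able to carry charge toward the carbonyl. The forecaster judged that the two polarizations would match, so the barrier should stay down. The forecaster expected the strongest early interaction to be between N9 and C5, with the methylene end open to attack. C6-C8 should stay the longer contact, since it would join the carbon bearing the trifluoromethyl group to a carbon becoming quaternary and shielded by methyl and formyl groups. The forecaster concluded that a reactive dipole with both bonds still long should put the transition state early on the path.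

Now the calculation speaks. The level is ωB97M-V/def2-TZVP//B3LYP-D3(BJ)/def2-SVP in the gas phase and the energies are given in electronic energy, unless something else is named; a barrier is counted from the complex of the two partners. The first matter is the height of the barrier. With the saddle point and the minima on both sides kept as optimised at B3LYP-D3(BJ)/def2-SVP, the barrier in electronic energy above the complex of the two partners in the gas phase comes to 7.0 kcal/mol at B3LYP-D3(BJ)/def2-SVP, 6.2 kcal/mol at PBE0-D3(BJ)/def2-SVP, 7.5 kcal/mol at PBE0-D3(BJ)/def2-TZVP, 9.8 kcal/mol at ωB97X-D/6-311+G(d,p) and 10.3 kcal/mol at ωB97M-V/def2-TZVP. The blind forecast of 12.0 kcal/mol for the barrier in electronic energy above the complex of the two partners at ωB97M-V/def2-TZVP//B3LYP-D3(BJ)/def2-SVP in the gas phase was 1.7 kcal/mol too high, which counts as a hit. Over the whole step the calculation gives a -64.6 kcal/mol reaction energy in electronic energy between the minima at the two ends of the path at ωB97M-V/def2-TZVP//B3LYP-D3(BJ)/def2-SVP in the gas phase.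

The next matter is the frontier orbitals. Partner A has the HOMO of partner A at -7.0 eV at B3LYP-D3(BJ)/def2-SVP and the LUMO of partner A at -1.4 eV at B3LYP-D3(BJ)/def2-SVP. Partner B has the HOMO of partner B at -7.1 eV at B3LYP-D3(BJ)/def2-SVP and the LUMO of partner B at -1.9 eV at B3LYP-D3(BJ)/def2-SVP. Set side by side, the gap from the HOMO of partner A to the LUMO of partner B at B3LYP-D3(BJ)/def2-SVP, 5.2 eV, is smaller than the gap from the HOMO of partner B to the LUMO of partner A at B3LYP-D3(BJ)/def2-SVP, 5.7 eV.

Then comes the geometry of the saddle point, which has a single imaginary frequency of 289i cm-1. Of the stretching of the two forming bonds in the imaginary mode, C6-C8 makes up 41%, and of the stretching of the two forming bonds in the imaginary mode, N9-C5 makes up 59%. The optimised structure has C6-C8 measuring 2.43 Å at the transition state. The forecast of 2.45 Å for C6-C8 was 0.02 Å too long, which counts as a hit. The second forming bond shows N9-C5 measuring 2.30 Å. The forecast of 2.15 Å for N9-C5 was 0.15 Å too short, which counts as a hit. Beside these two contacts stand the bonds of the finished ring, with C6-C8 measuring 1.53 Å at the product end of the path and N9-C5 measuring 1.47 Å.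

The electronic side of the saddle point needs a convention of its own: the bond orders are of Wiberg's kind, in the IAO basis and the charges are IAO charges, at B3LYP-D3(BJ)/def2-SVP. Along the path the bonds change in one stage. The bond order of C6-C8 at the transition state, 0.18, is smaller than that of N9-C5, 0.25. The three remaining bonds on the list of changes show a bond order of 2.03 for C6-N4 at the transition state, a bond order of 1.60 for C8-C5 and a bond order of 1.53 for N9-N4. As a pair, the forming bonds have a synchronicity of 0.85 at the transition state.

The final matter is how far these two bonds have come. C6-C8 stands at 19% of its change in bond order at the transition state, and N9-C5 stands at 25% of its change in bond order. The two forming bonds have made 22% of their change in bond order on average. The blind forecast that the transition state would be early holds: the saddle point is early.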